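I begin with what the forecaster could see. It had the drawn structures, the list of bonds that change, the level and the medium. It had no number from any calculation.

The reactants are `[H]/[N:4]=[C:8](/C)O` and `C[CH:7](C)[CH3:1]`. The products are `C[C:7](C)=[CH2:1]` and `C[CH:8](O)[NH2:4]`. I read the changes off the drawings. H7-C7 breaks. H1-C1 breaks. C8-H7 forms. N4-H1 forms. C7-C1 rises to a double bond. C8-N4 drops to a single bond. The reacting atoms make a ring of six atoms at the saddle point.

Now the forecaster's reasoning. The forecaster pictured both hydrogen atoms changing partners in one cyclic step. The forecaster judged the alkane to be a poor giver of hydrogen, and it reasoned that its carbon-hydrogen bonds are strong and unpolarised. It thought the hydroxyl group on C8 would make that carbon willing to take up H7, which is probably mistaken, as the hydroxyl group is a π donor and should make that carbon less willing. It thought the nitrogen would take up H1 readily. The forecaster concluded that breaking two strong bonds in a single step should cost a great deal. On the position, the forecaster assumed that the products would stand above the reactants in energy. It inferred that the saddle point should stand beyond the middle by a small margin, and its guess was a central transition state. The forecaster argued that carbon accepts hydrogen less eagerly than nitrogen. It expected the new bond to carbon to be the longer of the two forming bonds.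

I commit to that and turn to the calculation, geometry before energy. The saddle point shows C8-H7 at 1.36 Å and N4-H1 at 1.25 Å and H7-C7 at 1.35 Å and H1-C1 at 1.43 Å at the transition state.

Next I ask how much bonding each contact carries. A word on definitions: the charges are IAO charges and the bond orders are of Wiberg's kind, in the IAO basis, at B3LYP-D3(BJ)/def2-SVP on the data set's geometries. For the two forming bonds the calculation gives a bond order of 0.45 for C8-H7 at the transition state and a bond order of 0.52 for N4-H1. For the two breaking bonds it gives a bond order of 0.47 for H7-C7 and a bond order of 0.41 for H1-C1. For the carbon-carbon bond and the carbon-nitrogen bond of the ring it gives a bond order of 1.30 for C7-C1 and a bond order of 1.31 for C8-N4. On the four bonds to hydrogen as a group: on average the four forming and breaking bonds stand at 53% of their change in bond order. The calculation also gives a synchronicity of 0.95 at the transition state.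

Now I need energies. The convention: energies are given in electronic energy at B3LYP-D3/TZVP in the gas phase, unless something else is named, and a barrier is counted from the separate reactants, each as the data set optimised it on its own. The RGD1 data set gives the energies, at B3LYP-D3/TZVP; ours, on the set's geometries, are the bond orders and charges, at B3LYP-D3(BJ)/def2-SVP; the set assigned the saddle point to this reaction with a trained classifier, and it reports no path followed from it at a DFT level. The calculation gives a barrier of 58.9 kcal/mol in electronic energy at B3LYP-D3/TZVP in the gas phase (above the separate reactants, each as the data set optimised it on its own). For the two sides it gives a reaction energy of 16.8 kcal/mol in electronic energy at B3LYP-D3/TZVP in the gas phase (between the molecules of the two sides, each as the data set optimised it on its own). For the way back it gives a 42.1 kcal/mol reverse barrier in electronic energy at B3LYP-D3/TZVP in the gas phase (above the separate products, each as the data set optimised it on its own).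

Item by item, then. On the barrier: the blind forecast of 52.0 kcal/mol for the barrier in electronic energy at B3LYP-D3/TZVP in the gas phase (above the separate reactants, each as the data set optimised it on its own) was 6.9 kcal/mol too low. On the position of the saddle point: the blind forecast that the transition state would be central holds: the transition state is central. On the new bond to carbon: the blind forecast of 1.45 Å for C8-H7 at the transition state was 0.09 Å too long, which counts as a hit. On the new bond to nitrogen: the forecast of 1.40 Å for N4-H1 was 0.15 Å too long, which counts as a hit.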